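Which bonds change in `C[S@:8](=[O:5])[C:4]1(C2CC2)CCCC[CH2:7]1>>C[S:8][OH:5].C1CC[CH:7]=[C:4](C2CC2)C1`, and how high is the barrier of this step? The bond H7-O5 has to be made, and the bonds H7-C7 and C4-S8 have to be broken. As drawn, from left to right, this step is a sulfoxide syn elimination. The reactant `C[S@:8](=[O:5])[C:4]1(C2CC2)CCCC[CH2:7]1` is one molecule built on a six-membered carbon ring. C4 is a ring carbon with no hydrogen: beyond its two ring neighbours, one of which is C7, it bears a cyclopropyl ring and S8. S8 is a stereocentre and carries a methyl group, O5 and C4. O5 is drawn with a double bond to S8 and has no hydrogen. C7 is a ring methylene, and H7 is one of its two hydrogens. Two molecules result. In `C[S:8][OH:5]`, methanesulfenic acid, O5 is a hydroxyl oxygen bearing the former H7, drawn with a single bond to S8. In `[CH:7]1=[C:4](C2CC2)CCCC1`, C7-C4 rises to a double bond inside the six-membered ring, with C4 bearing the cyclopropyl ring and C7 one hydrogen. Barriers from the reactant at its lowest located minimum, in electronic energy, in the gas phase, on geometries optimised at B3LYP-D3(BJ)/def2-SVP. +1.7 kcal/mol: by so much this step's barrier moves from B3LYP/def2-SVP, 21.3 kcal/mol, to B3LYP-D3(BJ)/def2-SVP, 23.0 kcal/mol. The class's own record, 121 steps computed alike: a median move of +1.0 kcal/mol, eight of ten from +0.1 kcal/mol to +2.1 kcal/mol: this step lies inside that span. The class's median move, +1.0 kcal/mol, is smaller than the allowance, so it is the allowance that counts; for a next step computed alike, put the B3LYP-D3(BJ)/def2-SVP barrier at the B3LYP/def2-SVP barrier plus the class's median, allowance 1.1 kcal/mol: in the class itself that held for eight of ten or more of the steps. By themselves this step's two barriers differ by 1.7 kcal/mol; the sum with the median, 22.3 kcal/mol, is 0.7 kcal/mol off, within the allowance. This step belongs to the 121 steps counted. This step's barrier is better taken from ωB97M-V/def2-TZVP, which on the same geometries gives 35.4 kcal/mol.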